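Which bonds change in the step `COc1ccc([C:3]#[N+:6][CH2-:7])cc1.FC(F)C[C:1]#[CH:9]>>COc1ccc([C:3]2=[N:6][CH2:7][C:1](CC(F)F)=[CH:9]2)cc1`, and what barrier does the calculation give for it, set among the steps of its class?

Two bonds have to be made, C3-C9 and C7-C1, and the triple bond C9-C1 of the alkyne has to give way to a double bond. The step drawn here, read from left to right, is a 1,3-dipolar cycloaddition of a nitrile ylide to an alkyne.

The ylide is `[CH2-:7][N+:6]#[C:3]c1ccc(OC)cc1`, and its reacting chain of three atoms runs through C3, N6 and C7. C3 stands at one end of a carbon-nitrogen triple bond and carries a phenyl ring with a methoxy group para to the point of attachment. N6, in the middle, bears the formal positive charge. C7 is a methylene end with two hydrogens and the formal negative charge, held to N6 by a single bond. The alkyne is `[CH:9]#[C:1]CC(F)F`, with its triple bond at the end of the chain: C9 bears one hydrogen, and C1 bears a methylene group that leads on to a carbon with two fluorines and one hydrogen.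

The two ends of the ylide chain meet the alkyne: C3 bonds to C9, the carbon with the hydrogen, and C7 bonds to C1, the carbon with the side chain. Both molecules keep all their atoms. The product `COc1ccc(C2=NCC(CC(F)F)=C2)cc1` holds a new five-membered ring of four carbon atoms and one nitrogen. That ring contains a carbon-nitrogen double bond at the carbon with the aryl group and a carbon-carbon double bond between the former alkyne atoms, and the formal charges are gone.

Electronic energies in the gas phase, barriers from the separated molecules; both levels on geometries from B3LYP-D3(BJ)/def2-SVP. This step's barrier reads 10.7 kcal/mol at B3LYP/def2-SVP and 5.1 kcal/mol at B3LYP-D3(BJ)/def2-SVP, a move by -5.6 kcal/mol. Of its class 31 steps are computed alike: for them that move has a median of -6.4 kcal/mol, and eight of ten lie between -11.5 kcal/mol and -5.6 kcal/mol: this step lies at the upper edge of that span. Add the class's median to a barrier at B3LYP/def2-SVP: in eight of ten or more of these steps the sum lay within 5.1 kcal/mol of the barrier at B3LYP-D3(BJ)/def2-SVP; on a next step of the class allow for as much. This step's own sum, 4.3 kcal/mol, misses its barrier at B3LYP-D3(BJ)/def2-SVP by 0.8 kcal/mol: within the allowance; taken as it is, the barrier at B3LYP/def2-SVP misses that at B3LYP-D3(BJ)/def2-SVP by 5.6 kcal/mol; this step is itself among the 31 steps counted.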